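I read the drawing first: `N#Cc1ccc([C:5](=[O:8])/[CH:3]=[CH:6]\[O:1][SiH3:7])cc1>>N#Cc1ccc(/[C:5]([O:8][SiH3:7])=[CH:3]/[CH:6]=[O:1])cc1`. On the left the silyl group sits on O1, and O1 sits on C6. C6 is double-bonded to C3. C3 is joined to C5, which bears the carbonyl oxygen O8 and a benzene ring with a cyano group opposite. On the right the silyl group sits on O8. The O1-Si7 bond breaks. The O8-Si7 bond forms. C5-C3 rises to a double bond. C6-O1 rises to a double bond. O8-C5 drops to a single bond. C3-C6 drops to a single bond.

The step drawn here, read from left to right, is a 1,5-shift of a silyl group between the two oxygens of a silyl enol ether of a 1,3-dicarbonyl compound.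

The forecaster reasoned that O1 and O8 were placed to close a cyclic transition state with silicon bound to both oxygens at once. It thought that silicon would tolerate five-coordination well. The forecaster argued that one oxygen-silicon bond would be traded for another of similar strength. It judged the geometry to be nearly preorganized. From all that, it guessed a figure for the barrier. The forecaster reasoned that the product would swap a ketone carbonyl for a weaker aldehyde carbonyl. It expected the new conjugation around C5-C3 to offset that loss roughly. The forecaster concluded that the product should lie above the reactant.

Now I need a number. Barriers are counted from the reactant at its lowest located minimum; unless something else is named they are given in electronic energy, in the gas phase, at ωB97M-V/def2-TZVP//B3LYP-D3(BJ)/def2-SVP. For the saddle point the calculation gives a 6.1 kcal/mol barrier in electronic energy above the reactant at its lowest located minimum at ωB97M-V/def2-TZVP//B3LYP-D3(BJ)/def2-SVP in the gas phase. The blind forecast of 20.0 kcal/mol for the barrier in electronic energy above the reactant at its lowest located minimum at ωB97M-V/def2-TZVP//B3LYP-D3(BJ)/def2-SVP in the gas phase came out 13.9 kcal/mol too high.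

I commit to that and change the kind of energy. Zero-point energy comes next, and I write down a 5.9 kcal/mol barrier in electronic energy with zero-point energy above the reactant at its lowest located minimum at ωB97M-V/def2-TZVP//B3LYP-D3(BJ)/def2-SVP in the gas phase. Enthalpy is my next stop, with a 5.3 kcal/mol barrier in enthalpy above the reactant at its lowest located minimum at ωB97M-V/def2-TZVP//B3LYP-D3(BJ)/def2-SVP in the gas phase.

The free energy of activation is the free-energy difference between the transition state and the reactant, the quantity that enters the rate of a step.

Here I note a 7.5 kcal/mol barrier in free energy (harmonic, 1 atm) above the reactant at its lowest located minimum at ωB97M-V/def2-TZVP//B3LYP-D3(BJ)/def2-SVP in the gas phase. Next I change the treatment of the low modes and write down a 6.7 kcal/mol barrier in free energy (low modes after Grimme, 1 atm) above the reactant at its lowest located minimum at ωB97M-V/def2-TZVP//B3LYP-D3(BJ)/def2-SVP in the gas phase. The standard state is my final switch, and I note a 7.5 kcal/mol barrier in free energy (harmonic, 1 M) above the reactant at its lowest located minimum at ωB97M-V/def2-TZVP//B3LYP-D3(BJ)/def2-SVP in the gas phase and a 6.7 kcal/mol barrier in free energy (low modes after Grimme, 1 M) above the reactant at its lowest located minimum at ωB97M-V/def2-TZVP//B3LYP-D3(BJ)/def2-SVP in the gas phase.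

Where do I count from? So far I have used the reactant at its lowest located minimum. The path has a starting point of its own, and from there I note a 6.1 kcal/mol barrier in electronic energy above the minimum at the reactant end of the path at ωB97M-V/def2-TZVP//B3LYP-D3(BJ)/def2-SVP in the gas phase.

Where does the step lead? The step has a reaction energy of 1.3 kcal/mol in electronic energy between the minima at the two ends of the path at ωB97M-V/def2-TZVP//B3LYP-D3(BJ)/def2-SVP in the gas phase. It also shows a reaction energy of 1.2 kcal/mol in electronic energy between the separate, relaxed molecules of the two sides at ωB97M-V/def2-TZVP//B3LYP-D3(BJ)/def2-SVP in the gas phase. I add a reaction energy of 0.9 kcal/mol in electronic energy between the minima at the two ends of the path at B3LYP-D3(BJ)/def2-SVP in the gas phase. The blind forecast of 3.0 kcal/mol for the reaction energy in electronic energy between the separate, relaxed molecules of the two sides at ωB97M-V/def2-TZVP//B3LYP-D3(BJ)/def2-SVP in the gas phase came out 1.8 kcal/mol too high, which counts as a hit.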